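Let us put the step on the board and read its groups: `C/C=C/c1ccc(O[C@H](C)[C@@H](O)c2cc(OC)c(OC)c(OC[CH:8]=[CH2:6])[c:7]2)c(OC)c1>>C/C=C/c1ccc(O[C@H](C)[C@@H](O)c2cc(OC)c(OC)c3[c:7]2[C@@H:8]([CH2:6])CO3)c(OC)c1`. C7 is a ring carbon that carries the unpaired electron. One neighbour of C7 bears the allyl ether oxygen, and the other bears the carbon with the hydroxyl group. C8 is the inner alkene carbon, tied through a methylene to that ether oxygen, and C6 is the terminal methylene of the alkene. The step is a closure of a five-membered ring by an aryl radical onto an allyl group. Reading the drawing, we see that one bond forms, C8-C7, and that C6-C8 becomes a single bond. In the product the unpaired electron sits on C6.

What should we make of this from the structures? The forecaster reasoned that the unpaired electron occupies an in-plane orbital with strong s character. It expected a strongly exothermic step with an early transition state and a low barrier. The forecaster argued that the short tether would force the allyl group to rotate and would cost the oxygen part of its conjugation with the ring. It judged that these costs would put the barrier slightly above that of an intermolecular aryl addition. The forecaster expected a long forming bond, and it thought that the tether would pull the atoms a little closer than in an open system.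

Now we draw the saddle point. We set the alkene bond in three pictures side by side: C6-C8 measuring 1.33 Å at the reactant end, C6-C8 measuring 1.35 Å at the transition state and C6-C8 measuring 1.48 Å at the end of the path. The ring bond gives a C8-C7 length of 2.31 Å at the transition state, against C8-C7 measuring 1.53 Å in the path's last minimum. On the forming bond, the blind guess of 2.27 Å for C8-C7 in the transition state proved 0.04 Å too short.

How high is the climb? For that question, counting starts at the starting minimum, with gas-phase electronic energy. A neural network potential named OrbMol v2 produced geometries and energies. The calculation arrives at a 3.2 kcal/mol barrier. The blind forecast of 6.0 kcal/mol for the barrier came out 2.8 kcal/mol too high. The step closes with a reaction energy of -31.1 kcal/mol from the first minimum to the last. The barrier belongs to a single starting conformer. The potential was trained to match ωB97M-V/def2-TZVPD.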